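`O=[C:4]1[CH2:2][C@H:5](c2c(F)c(F)c(F)c(F)c2F)[O:6]1`

A pentafluorophenyl group and one hydrogen sit on C5, the carbon that also carries the ring oxygen O6, and next to C5 lies C2, a methylene carbon with two hydrogens and no other substituent. The step with its labelled atoms is `O=[C:4]1[CH2:2][C@H:5](c2c(F)c(F)c(F)c(F)c2F)[O:6]1>>O=[C:4]=[O:6].Fc1c(F)c(F)c([CH:5]=[CH2:2])c(F)c1F`. As drawn, from left to right, this step is a loss of carbon dioxide from a beta-lactone ([2+2] cycloreversion to an alkene). The reactant `O=[C:4]1[CH2:2][C@H:5](c2c(F)c(F)c(F)c(F)c2F)[O:6]1` contains a four-membered ring of C4, C2, C5 and O6. C4 is the carbonyl carbon of this ring: it bears a doubly bonded oxygen outside the ring and single bonds to C2 and O6. O6 is joined by single bonds to C4 and C5. C5 is the one stereocentre of the molecule, and the aryl ring attached to it carries fluorine on all five remaining positions. That aryl ring stands outside the four-membered ring, and none of its bonds is among those that change. Two ring bonds break: C2-C4 and C5-O6. These two bonds lie opposite each other in the ring, which therefore splits into a fragment of C4 and O6 and a fragment of C2 and C5. The C2-C5 bond rises to a double bond, and the O6-C4 bond rises to a double bond. In the product `O=[C:4]=[O:6]`, C4 bears two doubly bonded oxygens, the original carbonyl oxygen and O6. In the alkene `[CH2:2]=[CH:5]c1c(F)c(F)c(F)c(F)c1F`, C5 bears one hydrogen and the aryl ring, C2 is a terminal methylene carbon, and the stereocentre at C5 is gone. Both barriers are electronic energies in the gas phase, counted from the reactant at its lowest located minimum, on geometries from B3LYP-D3(BJ)/def2-SVP. The barrier of this step: 34.7 kcal/mol at B3LYP/def2-SVP; 34.1 kcal/mol at B3LYP-D3(BJ)/def2-SVP; the move, -0.6 kcal/mol. The class's own record, 166 steps computed alike: a median move of -0.8 kcal/mol, eight of ten from -1.3 kcal/mol to -0.5 kcal/mol: this step lies inside that span. In eight of ten or more of these steps the class's median, added to the barrier at B3LYP/def2-SVP, gave the barrier at B3LYP-D3(BJ)/def2-SVP to within 0.5 kcal/mol: on a next step of the class computed alike allow for that much. For this step the sum is 33.9 kcal/mol and the barrier at B3LYP-D3(BJ)/def2-SVP 34.1 kcal/mol: 0.2 kcal/mol apart, within the allowance.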